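You have the whole step in front of you, and the place to start is the groups at its labelled atoms: `CC(=O)/[CH:8]=[N+:4](/C)[O-:9].c1cc([C:5]#[CH:3])ccn1>>CC(=O)[C@H:8]1[N:4](C)[O:9][C:5](c2ccncc2)=[CH:3]1`. As drawn, from left to right, this step is a 1,3-dipolar cycloaddition of a nitrone to an alkyne. What sits on the left-hand molecule, the nitrone? Its carbon C8 carries an acetyl group, and its nitrogen N4 carries a methyl group. N4 has a formal positive charge, O9 has a formal negative charge, and C8-N4 is drawn as a double bond. And the second molecule? It is a pyridine ring with an alkyne on the ring carbon opposite the ring nitrogen. C5 is the alkyne carbon attached to that ring, and C3 is the terminal alkyne carbon, with its hydrogen. On the right stands one molecule, with a ring of five atoms: C8, N4, O9, C5 and C3. Which bonds are new? Two: C8-C3 forms, joining the acetyl-bearing carbon to the terminal alkyne carbon, and O9-C5 forms, joining the oxygen to the pyridine-bearing alkyne carbon. What is gone? No atom leaves, and no link between two atoms is lost outright. C8-N4 drops to a single bond, and C3-C5 drops to a double bond. The formal charges on N4 and O9 are absent from the product as drawn. What do you see at C8 on the right? It is a stereocentre, drawn as one configuration.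

The class is one in which two molecules become one; the geometries, the harmonic frequencies and the energies all come from one level, B3LYP-D3(BJ)/def2-SVP in the gas phase; each reaction energy is the difference between the separate, relaxed molecules of the two sides: what the product side has, less what the reactant side has; free energies are for ideal gases at 298.15 K, each species at 1 atm. The correction of this step is +15.8 kcal/mol: its reaction energy is -48.3 kcal/mol in electronic energy and -32.5 kcal/mol in free energy. +13.3 kcal/mol is the entropy term by itself: two freely moving molecules have become one, which trades translation and rotation for vibration; zero-point energy and thermal enthalpy make up the other +2.5 kcal/mol of the correction. Leaving the class aside and counting all 22,021 computed steps in which two molecules become one, none larger than 28 non-hydrogen atoms, +18.1 kcal/mol is the median correction, and from +16.1 kcal/mol to +19.7 kcal/mol lie four in five; for a step whose class is not counted, that gives: electronic reaction energy plus 18.1 kcal/mol, margin 2.0 kcal/mol. The margin is too narrow for some kinds of joining, though, whose correction is only about 15 kcal/mol. Among 422 counted steps of this class the median correction is +16.9 kcal/mol; +15.4 kcal/mol to +18.3 kcal/mol holds four in five; this step lies inside that range. The class's rule gives a further step's reaction energy in free energy as its electronic reaction energy plus 16.9 kcal/mol, give or take 1.5 kcal/mol (how far that range reaches from its median); the two margins come from how far the corrections scatter; the error of the level itself is in neither. On this step, by the count of molecules alone, -48.3 kcal/mol plus 18.1 kcal/mol gives -30.2 kcal/mol, 2.3 kcal/mol from the computed -32.5 kcal/mol: outside the count's margin of 2.0 kcal/mol. The class's rule, worked likewise: -48.3 kcal/mol plus 16.9 kcal/mol gives -31.4 kcal/mol, 1.1 kcal/mol from the computed -32.5 kcal/mol, inside the class's margin of 1.5 kcal/mol; of the two the class's rule lands nearer.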